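Take the reaction as drawn: `NC(=O)/[CH:3]=[CH:5]\[NH:8]N>>NC(=O)[C@@H:3]1[CH-:5][N@@H+:8]1N`. Which groups sit on or next to the reacting atoms? C3 carries one hydrogen and a primary amide group, bonded through its carbonyl carbon. C5 carries one hydrogen and is bonded to N8, and N8 carries one hydrogen and an amino group, which gives you a hydrazine unit on the end of the double bond. What changes in this step is this: a carbon-nitrogen bond forms and a carbon-carbon double bond becomes a single bond; the class of this step holds steps that start from one molecule, taken from a public data set and computed anew, that share one pattern of such changes with it. Of a structure only the changing bonds, and which of them have an atom in common, decide on membership; 10 non-hydrogen atoms is the largest member's size. What kind of molecule do you start from? It is one open chain, uncharged, with no ring anywhere, and C3 and C5 are its two alkene carbons. Which bonds change as the structures show them? N8-C3 forms, and C3-C5 drops to a single bond. Now look at what you get. The product is again one molecule, and what is new in it is a three-membered ring of C3, C5 and N8. C3 now bears the amide group and its hydrogen as a ring carbon and is drawn as a stereocentre. C5 bears a hydrogen and a formal negative charge. N8 bears a hydrogen, the amino group and a formal positive charge, and it too is drawn as a stereocentre. The geometries come from B3LYP-D3(BJ)/def2-SVP; the barriers, electronic energies in the gas phase, count from the minimum at the reactant end of the path. 85.7 kcal/mol at B3LYP/def2-SVP, 84.7 kcal/mol at B3LYP-D3(BJ)/def2-SVP: this step's barrier moves by -1.0 kcal/mol between the two. The class's own record, 96 steps computed alike: a median move of -0.4 kcal/mol, eight of ten from -1.3 kcal/mol to +0.4 kcal/mol: this step lies inside that span. A small median move, -0.4 kcal/mol: the allowance is what to mind; for a next step of this class computed alike, add the class's median to its barrier at B3LYP/def2-SVP and allow 0.9 kcal/mol either way for the barrier at B3LYP-D3(BJ)/def2-SVP: the sum lay that near in eight of ten or more of the steps counted. This step's own barriers, 85.7 kcal/mol at B3LYP/def2-SVP and 84.7 kcal/mol at B3LYP-D3(BJ)/def2-SVP, differ by 1.0 kcal/mol; the sum with the median, 85.3 kcal/mol, is 0.6 kcal/mol off, within the allowance. This step belongs to the 96 steps counted.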